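Question: in the step below, which bonds are new on the product side, which are gone, and between which labelled atoms?

Answer: the reactant is `Fc1cccc([S@@:6]([CH2:9][CH:5]=[CH2:1])=[O:8])c1`, and its sulfur S6 carries three groups as drawn: the oxygen O8 on a double bond, a phenyl ring with a fluorine meta to the sulfur, and the methylene carbon C9 of an allyl chain. Next to C9 stands C5, a carbon with one hydrogen, joined by a double bond to the terminal methylene C1. The product is `Fc1cccc([S:6][O:8][CH2:1][CH:5]=[CH2:9])c1`, an open chain in which the aryl ring sits on S6, S6 on O8, O8 on the methylene C1, and the terminal methylene is C9.

The step drawn here, read from left to right, is a [2,3]-sigmatropic rearrangement of an allylic sulfoxide or selenoxide (the Mislow-Evans type).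

One bond is new: C1-O8 forms and joins the oxygen to the allyl chain. One bond is gone: C9-S6 breaks, and the chain leaves the sulfur at that carbon. C5-C9 rises to a double bond, and C1-C5 drops to a single bond. S6-O8 drops to a single bond as well. S6 is drawn with a defined configuration in the reactant; in the product it bears two substituents and no stereo mark.

The two levels differ in how the energy is computed, not in the structures: the geometries are those of B3LYP-D3(BJ)/def2-SVP; the comparison is of electronic energies in the gas phase; reaction energies are differences between the reactant and the product, each at its lowest located minimum.

This step's reaction energy is -10.0 kcal/mol at B3LYP-D3(BJ)/def2-SVP and 1.6 kcal/mol at B3LYP-D3(BJ)/def2-TZVP, a shift of +11.6 kcal/mol; the reaction energy's sign turns between the two levels.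

For this class (139 counted steps), shifts run from +6.5 kcal/mol to +13.0 kcal/mol in eight cases of ten, with a median of +11.6 kcal/mol; among those counted, this step lies inside that span.

Given a further step of the class, its reaction energy at B3LYP-D3(BJ)/def2-SVP plus 11.6 kcal/mol stands for the one at B3LYP-D3(BJ)/def2-TZVP, allowing 5.1 kcal/mol (how far that span reaches from its median); the margin tells how well the one level can stand in for the other in this class, not how accurate either is.

On this step -10.0 kcal/mol plus 11.6 kcal/mol gives 1.6 kcal/mol, which is the value computed at B3LYP-D3(BJ)/def2-TZVP to the tenth.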